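Start with what the drawing puts on the reacting carbons: `CO[C:9](=[CH2:4])/[CH:2]=[CH:6]/c1ccccc1.N#C[C:7]#[CH:1]>>CO[C:9]1=[CH:2][C@H:6](c2ccccc2)[C:7](C#N)=[CH:1][CH2:4]1`. In the open-chain partner, C4 is a methylene end and its neighbour C9 carries the methoxy group. C2 carries a hydrogen, and C6 at the far end carries the phenyl ring. In the alkyne, C1 is the end carbon with its hydrogen, and C7 carries the cyano group.

C4 must bond to C1 and C6 to C7, so a six-membered ring closes, with the methoxy group on C9, the phenyl ring on C6 and the cyano group on C7. Two bonds form, C4-C1 and C6-C7. C9-C2 rises to a double bond. C4-C9 drops to a single bond, C2-C6 drops to a single bond, and C1-C7 drops from a triple to a double bond. The step drawn here, read from left to right, is a Diels-Alder reaction with an alkyne as the dienophile.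

At the saddle point the reacting atoms form a ring of six atoms. That saddle point and the minima on both sides were optimised at B3LYP-D3(BJ)/def2-SVP in the gas phase, and every other level is a single point on those geometries. What figure do I write down for the barrier, and how far does that figure differ from one level to another?

Unless something else is named, an energy here is an electronic energy at B3LYP-D3(BJ)/def2-SVP in the gas phase and a barrier is counted from the separated molecules. Begin with a change of basis set alone: from B3LYP-D3(BJ)/def2-SVP to B3LYP-D3(BJ)/6-31G(d)//B3LYP-D3(BJ)/def2-SVP the barrier, counted from the separated molecules, falls by 1.6 kcal/mol; both barriers are in electronic energy in the gas phase. Next, a change of functional on the original basis set: from B3LYP-D3(BJ)/def2-SVP to PBE0-D3(BJ)/def2-SVP//B3LYP-D3(BJ)/def2-SVP the barrier, counted from the separated molecules, falls by 1.3 kcal/mol; both barriers are in electronic energy in the gas phase. Now a level that differs in both functional and basis set: from B3LYP-D3(BJ)/def2-SVP to M06-2X/def2-TZVP//B3LYP-D3(BJ)/def2-SVP the barrier, counted from the separated molecules, rises by 8.6 kcal/mol; both barriers are in electronic energy in the gas phase. The last level also differs in both: from B3LYP-D3(BJ)/def2-SVP to ωB97X-D/def2-TZVP//B3LYP-D3(BJ)/def2-SVP the barrier, counted from the separated molecules, rises by 8.0 kcal/mol; both barriers are in electronic energy in the gas phase.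

Now the barriers themselves, level by level in that order. The geometry's own level puts the saddle point at a 10.2 kcal/mol barrier in electronic energy above the separated molecules at B3LYP-D3(BJ)/def2-SVP in the gas phase. The change of basis set gives an 8.6 kcal/mol barrier in electronic energy above the separated molecules at B3LYP-D3(BJ)/6-31G(d)//B3LYP-D3(BJ)/def2-SVP in the gas phase. The change of functional gives an 8.9 kcal/mol barrier in electronic energy above the separated molecules at PBE0-D3(BJ)/def2-SVP//B3LYP-D3(BJ)/def2-SVP in the gas phase. Then comes an 18.8 kcal/mol barrier in electronic energy above the separated molecules at M06-2X/def2-TZVP//B3LYP-D3(BJ)/def2-SVP in the gas phase. The last level gives an 18.2 kcal/mol barrier in electronic energy above the separated molecules at ωB97X-D/def2-TZVP//B3LYP-D3(BJ)/def2-SVP in the gas phase.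

What about the two ends of the step, reactants and ring product, in the same order of levels? The geometry's own level gives a reaction energy of -63.4 kcal/mol in electronic energy between the separate, relaxed molecules of the two sides at B3LYP-D3(BJ)/def2-SVP in the gas phase. The change of basis set gives a reaction energy of -64.4 kcal/mol in electronic energy between the separate, relaxed molecules of the two sides at B3LYP-D3(BJ)/6-31G(d)//B3LYP-D3(BJ)/def2-SVP in the gas phase. The change of functional gives a reaction energy of -74.0 kcal/mol in electronic energy between the separate, relaxed molecules of the two sides at PBE0-D3(BJ)/def2-SVP//B3LYP-D3(BJ)/def2-SVP in the gas phase. Then comes a reaction energy of -61.3 kcal/mol in electronic energy between the separate, relaxed molecules of the two sides at M06-2X/def2-TZVP//B3LYP-D3(BJ)/def2-SVP in the gas phase. The last level gives a reaction energy of -65.2 kcal/mol in electronic energy between the separate, relaxed molecules of the two sides at ωB97X-D/def2-TZVP//B3LYP-D3(BJ)/def2-SVP in the gas phase.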